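Start with what sits where. The azide `COC[N:1]=[N+:4]=[N-:7]` carries a methoxymethyl group on N1; N4 is the central nitrogen, and N7 at the far end bears no substituent. The alkyne `N#Cc1cccc([C:3]#[CH:8])c1` has two distinct carbons: C3 holds the aryl ring, which has a cyano group meta to the alkyne, and C8 is the terminal carbon, with a hydrogen on it.

There are two ways to join these molecules. On the substituted carbon at substituted nitrogen path, `COC[N:1]=[N+:4]=[N-:7].N#Cc1cccc([C:3]#[CH:8])c1>>COC[n:1]1[n:4][n:7][cH:8][c:3]1-c1cccc(C#N)c1`, N1-C3 forms and N7-C8 forms. The product is `COC[n:1]1[n:4][n:7][cH:8][c:3]1-c1cccc(C#N)c1`, with the aryl-bearing C3 beside the nitrogen that holds the methoxymethyl group. On the substituted carbon at terminal nitrogen path, `COC[N:1]=[N+:4]=[N-:7].N#Cc1cccc([C:3]#[CH:8])c1>>COC[n:1]1[n:4][n:7][c:3](-c2cccc(C#N)c2)[cH:8]1`, N1-C8 forms and N7-C3 forms. The product is `COC[n:1]1[cH:8][c:3](-c2cccc(C#N)c2)[n:7][n:4]1`, with C8 and its hydrogen beside N1, and the aryl-bearing C3 beside N7. Both products have a five-membered ring built from the same atoms; the pairing of the ends is what differs.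

Now the blind forecast, made from the structures alone. The forecaster reasoned that N1 would be the nucleophilic end of the azide and N7 the electrophilic end. It reasoned that the cyano-bearing aryl ring would make the alkyne somewhat electron-poor. C8 should then be the carbon most open to attack by a nucleophilic end, and C3 should carry any developing charge better, with help from the ring. The favourable pairing would therefore be N1 with C8 and N7 with C3. The forecaster also thought that N1-C3 would bring the methoxymethyl group and the aryl ring into close contact, and it expected N1-C8 to keep them apart. The forecaster judged that both biases would be small and that the two barriers would lie close together. The forecaster expected that the substituted carbon at terminal nitrogen path would have the lower barrier, and it guessed a figure for the gap.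

Unless something else is named, barriers are counted from the separated molecules and given in electronic energy, in the gas phase, at ωB97M-V/def2-TZVP//B3LYP-D3(BJ)/def2-SVP. On the ordering of the two barriers, the blind forecast that the substituted carbon at terminal nitrogen path would have the lower barrier does not hold: the barrier in electronic energy above the separated molecules at ωB97M-V/def2-TZVP//B3LYP-D3(BJ)/def2-SVP in the gas phase on the substituted carbon at terminal nitrogen path, 19.4 kcal/mol, is higher than that on the substituted carbon at substituted nitrogen path, 17.7 kcal/mol. The blind forecast of 1.5 kcal/mol for the gap by which the substituted carbon at terminal nitrogen path would lie below the other, both barriers taken in electronic energy above the separated molecules at ωB97M-V/def2-TZVP//B3LYP-D3(BJ)/def2-SVP in the gas phase, came out 3.2 kcal/mol too large.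

Setting the pair side by side in the calculation, the substituted carbon at substituted nitrogen path is favoured over the substituted carbon at terminal nitrogen path, of the paths computed, and the barrier in electronic energy above the separated molecules at ωB97M-V/def2-TZVP//B3LYP-D3(BJ)/def2-SVP in the gas phase of the substituted carbon at terminal nitrogen path lies 1.7 kcal/mol above that of the substituted carbon at substituted nitrogen path.

Next, the transition states themselves. The bond orders are of Wiberg's kind, in the IAO basis, at B3LYP-D3(BJ)/def2-SVP. The transition state is early in both paths.

On the substituted carbon at substituted nitrogen path, the bonds to watch are N1-C3 and N7-C8. N1-C3 stands at 20% of its change in bond order at the transition state of the substituted carbon at substituted nitrogen path, and N7-C8 stands at 25% of its change in bond order. N7-C8 and N1-C3 are about equally far along at the transition state of the substituted carbon at substituted nitrogen path.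

Now swap the partners and watch N1-C8 and N7-C3 on the substituted carbon at terminal nitrogen path, where the reacting atoms form a ring of five atoms at the transition state. N1-C8 stands at 24% of its change in bond order at the transition state of the substituted carbon at terminal nitrogen path, and N7-C3 stands at 20% of its change in bond order. N1-C8 and N7-C3 are about equally far along at the transition state of the substituted carbon at terminal nitrogen path.

Side by side, the two paths are about the same in the mean share of their change in bond order that the two forming bonds have made and the synchronicity, all at the transition state.

The two products still need a look. For the whole change from the separate molecules to each triazole, the reaction energy in electronic energy between the separate, relaxed molecules of the two sides at ωB97M-V/def2-TZVP//B3LYP-D3(BJ)/def2-SVP in the gas phase on the substituted carbon at substituted nitrogen path, -74.6 kcal/mol, is higher than that on the substituted carbon at terminal nitrogen path, -76.0 kcal/mol.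

Last, a second pair of barriers from the calculation: the barrier in electronic energy above the separated molecules at B3LYP-D3(BJ)/def2-SVP in the gas phase on the substituted carbon at substituted nitrogen path, 11.9 kcal/mol, is lower than that on the substituted carbon at terminal nitrogen path, 13.7 kcal/mol.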